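`C[C:2]#[N+:8][O-:4].COC(=O)C1=CC(=O)[CH:9]=[CH:7]C1=O`

The ring of atoms in which the bonds change has five members: C2, N8 and O4 from one partner, C9 and C7 from the other. The reaction as drawn is `C[C:2]#[N+:8][O-:4].COC(=O)C1=CC(=O)[CH:9]=[CH:7]C1=O>>COC(=O)C1=CC(=O)[C@@H:9]2[C:2](C)=[N:8][O:4][C@@H:7]2C1=O`. As drawn, from left to right, this step is a 1,3-dipolar cycloaddition of a nitrile oxide to an alkene.

In `C[C:2]#[N+:8][O-:4]` a methyl group stands on C2, C2 is triply bonded to N8, and N8 is joined to O4. N8 carries the formal positive charge and O4 the formal negative one. In `COC(=O)C1=CC(=O)[CH:9]=[CH:7]C1=O` a six-membered ring carries two ring carbonyl groups, and a methyl ester group stands on one of its two double bonds. The other double bond is C9-C7. The carbonyl carbon next to C7 is bonded to the ring carbon with the ester group, and the carbonyl carbon next to C9 is bonded to the ring carbon that bears a hydrogen.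

Two bonds form, C2-C9 and O4-C7. C9-C7 drops to a single bond, and C2-N8, drawn triple on the left, is drawn double on the right. On the right, C2, N8, O4, C7 and C9 stand in a new ring, which shares C9-C7 with the original ring. N8 and O4 carry no formal charge there, and C9 and C7 are drawn as stereocentres, each still bearing its hydrogen.

Energies and bond orders now enter. The level is B3LYP-D3(BJ)/def2-SVP in the gas phase and the energies are given in electronic energy, unless something else is named; a barrier is counted from the complex of the two partners. Throughout, the charges are IAO charges and the bond orders are of Wiberg's kind, in the IAO basis.

The atoms to watch along the path are C2 and C9, O4 and C7. In the calculation, the point at 3% of the stretch of the path in which the bonds change has an electronic energy at B3LYP-D3(BJ)/def2-SVP in the gas phase of 6.1 kcal/mol above the complex of the two partners, with 2.61 Å for C2-C9 (bond order 0.05), 2.53 Å for O4-C7 (0.06).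

Where does the transition state lie? The transition state lies at 40% of the stretch of the path in which the bonds change.

How high does it stand? The climb to it comes out as a 13.6 kcal/mol barrier in electronic energy above the complex of the two partners at B3LYP-D3(BJ)/def2-SVP in the gas phase, set beside a 15.3 kcal/mol barrier in electronic energy above the complex of the two partners at ωB97M-V/def2-TZVP//B3LYP-D3(BJ)/def2-SVP in the gas phase.

How far have the forming bonds come at that point? At the transition state the two forming bonds stand, on average, at 31% of their change in bond order; under 40% counts as early and over 60% as late, so it is early; the per cent of the stretch measures something else, the place on the way. Along the path the bonds change in one stage.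

Past the saddle point the same four atoms remain the ones to look at. The calculation finds that the point at 50% of the stretch of the path in which the bonds change has an electronic energy at B3LYP-D3(BJ)/def2-SVP in the gas phase of 12.4 kcal/mol above the complex of the two partners, with 2.02 Å for C2-C9 (bond order 0.47), 2.13 Å for O4-C7 (0.36). The point at 50% of that stretch is not the path's end: its energy stands 36.9 kcal/mol above the minimum at the product end of the path. The step has a reaction energy of -24.5 kcal/mol in electronic energy between the minima at the two ends of the path at B3LYP-D3(BJ)/def2-SVP in the gas phase. With the geometries unchanged, a better level, ωB97M-V/def2-TZVP, gives this step a reaction energy of -34.7 kcal/mol.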